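How far along its path does the saddle point of this step lie, and where does that place the step among others of its class?

Begin at the reactant end of the path, before any bond has started to change: one neutral molecule stands there, built around a single five-membered ring. The step as drawn is `CC(=O)OC[n:3]1[n:1][c:2](-c2ccccc2)[o:4][c:9]1=O>>CC(=O)OC[N-:3][N+:1]#[C:2]c1ccccc1.O=[C:9]=[O:4]`. The step drawn here, read from left to right, is a loss of carbon dioxide from a 1,3,4-oxadiazol-2(3H)-one to a nitrile imine.

The reactant is `CC(=O)OC[n:3]1[n:1][c:2](-c2ccccc2)[o:4][c:9]1=O`. Going round its ring from N3, N3 is bonded to N1, N1 to C2 through the double bond of the ring, C2 to O4, O4 to C9, and C9 back to N3. C9 is a carbonyl carbon, and its second oxygen stands outside the ring. C2 bears a phenyl group. N3 bears the side chain, a methylene group whose carbon is bonded to the oxygen of an acetate ester. N1 and O4 bear no substituent.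

The products are two separate molecules. One is `CC(=O)OC[N-:3][N+:1]#[C:2]c1ccccc1`, an open chain in which the phenyl group is still on C2 and the methylene side chain is still on N3. C2 is triply bonded to N1, N1 has a formal positive charge, and N3 has a formal negative charge. The other is `O=[C:9]=[O:4]`, carbon dioxide, made up of C9, O4 and the oxygen that stood outside the ring.

Two bonds break, C2-O4 and N3-C9, and both belong to the ring, so the ring opens in this step. No bond forms between atoms that were unbonded in the reactant. The two remaining changes are changes of order. C9-O4 rises to a double bond, and C2-N1 goes from the double bond drawn in the ring to the triple bond drawn in the product.

Each breaking bond has a group beside it. The phenyl group sits on C2, at one end of C2-O4. The methylene side chain sits on N3, at one end of N3-C9, and the carbonyl oxygen sits on C9, at the other end of that bond.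

A bond's progress is the share made of its change in Wiberg bond order from end to end of the path; the energies, electronic, in the gas phase, at B3LYP-D3(BJ)/def2-SVP, count from the minimum at the reactant end of the path. 51.3 kcal/mol is the barrier, +38.3 kcal/mol the reaction energy. The saddle point in numbers: C2-O4 2.44 Å (bond order 0.12) and N3-C9 1.65 Å (bond order 0.63). There the two breaking bonds have come 67% of their way on the mean; in its class, 44 steps computed alike, the median is 70% and eight of ten lie between 68% and 70%: this step lies at the lower edge of that span, within a point of its end. These steps split at their median reaction energy, +37.1 kcal/mol: the less uphill half has its saddle points at a median of 70%, the other half at 70%: within a point of each other: in this class the two halves do not part; this step is of the more uphill half. Taken class by class, 116 classes computed alike: the classes' saddle points lie at a median of 27% in the third with the most downhill median reaction energies (-107.7 kcal/mol to -31.9 kcal/mol), 40% in the middle third, 51% in the third at the uphill end (-6.0 kcal/mol to +37.8 kcal/mol); this step's class, at +37.1 kcal/mol, belongs to the last third; for related steps textbooks know this direction, the more downhill the earlier the saddle point, as the Hammond postulate. Over the steps of this step's class the bond in C2-O4's place is the further along at the saddle point in 98 of every 100, the one in N3-C9's place in 0; in 2 the two are level or no call can be made; in this step C2-O4 is the further along. Eight of ten or more of the steps of this step's class keep within 2 points of its median; allow for as much on a next step of the class.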